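What sits on the reacting atoms? The step as drawn is `CC(=O)[CH:4]=[N+:6]=[N-:9].c1coc([C:8]#[CH:1])n1>>CC(=O)[C@H:4]1[N:6]=[N:9][CH:1]=[C:8]1c1ncco1`. C4 carries an acetyl group and one hydrogen, and it is joined to N6, with N9 at the end of the chain. C8 carries the oxazole ring, and C1 carries one hydrogen. As drawn, from left to right, this step is a 1,3-dipolar cycloaddition of a diazo compound to an alkyne. C4-C8 forms and N9-C1 forms, while C4-N6 drops to a single bond and C1-C8 drops to a double bond. The product holds a five-membered ring.

What should such a step cost? The forecaster reasoned that the acetyl group ties up the carbon lone-pair character in conjugation. That conjugation should be partly lost at the transition state. The dipole should then be somewhat less reactive than an unsubstituted diazoalkane. The forecaster expected a barrier typical of an electron-poor diazo compound with an aryl-type alkyne. What should the step release? The forecaster argued that turning a triple bond and a cumulated dipole into two sigma bonds, a ring and two double bonds should be strongly favourable. Losing the conjugation between the acetyl group and the diazo unit should moderate this somewhat.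

Before any number means anything, its terms have to be fixed. The setting, unless another is named: electronic energy, ωB97M-V/def2-TZVP//B3LYP-D3(BJ)/def2-SVP, the gas phase, with a barrier measured from the separated molecules. The reacting atoms at the transition state form a ring of five atoms, and the acetyl carbonyl group is s-trans to the reacting C4-N6 double bond beside it. For this saddle point the calculation gives a barrier of 16.6 kcal/mol above the separated molecules, in electronic energy at ωB97M-V/def2-TZVP//B3LYP-D3(BJ)/def2-SVP in the gas phase. The blind forecast of 15.0 kcal/mol for the barrier in electronic energy above the separated molecules at ωB97M-V/def2-TZVP//B3LYP-D3(BJ)/def2-SVP in the gas phase lies 1.6 kcal/mol under the calculated value and counts as a hit.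

Is that the barrier, though, or only one way of counting it? Adding the zero-point term yields a barrier of 17.4 kcal/mol above the separated molecules, in electronic energy with zero-point energy at ωB97M-V/def2-TZVP//B3LYP-D3(BJ)/def2-SVP in the gas phase. Enthalpy brings a barrier of 17.0 kcal/mol above the separated molecules, in enthalpy at ωB97M-V/def2-TZVP//B3LYP-D3(BJ)/def2-SVP in the gas phase. With free energy, the harmonic treatment gives a barrier of 30.0 kcal/mol above the separated molecules, in free energy (harmonic, 1 atm) at ωB97M-V/def2-TZVP//B3LYP-D3(BJ)/def2-SVP in the gas phase. The low-mode treatment gives a barrier of 30.9 kcal/mol above the separated molecules, in free energy (low modes after Grimme, 1 atm) at ωB97M-V/def2-TZVP//B3LYP-D3(BJ)/def2-SVP in the gas phase. A free energy for dissolved molecules refers to a standard state, the fixed concentration at which every species is taken to stand. On that reference the harmonic treatment comes to a barrier of 28.1 kcal/mol above the separated molecules, in free energy (harmonic, 1 M) at ωB97M-V/def2-TZVP//B3LYP-D3(BJ)/def2-SVP in the gas phase. The low-mode treatment then comes to a barrier of 29.0 kcal/mol above the separated molecules, in free energy (low modes after Grimme, 1 M) at ωB97M-V/def2-TZVP//B3LYP-D3(BJ)/def2-SVP in the gas phase.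

What does the method itself contribute, on unchanged geometries? With the saddle point and the minima on both sides kept as optimised at B3LYP-D3(BJ)/def2-SVP, the barrier in electronic energy above the separated molecules in the gas phase comes to 12.8 kcal/mol at B3LYP-D3(BJ)/def2-SVP, 11.6 kcal/mol at B3LYP-D3(BJ)/6-31G(d), 16.0 kcal/mol at M06-2X/6-311+G(d,p), 18.4 kcal/mol at M06-2X/def2-TZVP and 16.6 kcal/mol at ωB97M-V/def2-TZVP. Each can be set against the level of the geometry. Going from B3LYP-D3(BJ)/def2-SVP to B3LYP-D3(BJ)/6-31G(d)//B3LYP-D3(BJ)/def2-SVP, in electronic energy in the gas phase, lowers the barrier, counted from the separated molecules, by 1.2 kcal/mol. Next, going from B3LYP-D3(BJ)/def2-SVP to M06-2X/6-311+G(d,p)//B3LYP-D3(BJ)/def2-SVP, in electronic energy in the gas phase, raises the barrier, counted from the separated molecules, by 3.2 kcal/mol. Finally, going from B3LYP-D3(BJ)/def2-SVP to M06-2X/def2-TZVP//B3LYP-D3(BJ)/def2-SVP, in electronic energy in the gas phase, raises the barrier, counted from the separated molecules, by 5.6 kcal/mol.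

And a surrounding medium? The barrier, counted from the separated molecules, rises by 1.6 kcal/mol on the way from the gas phase into a conductor-like polarizable continuum model of toluene, at B3LYP-D3(BJ)/def2-SVP, in electronic energy. For the polar case, the barrier, counted from the separated molecules, rises by 2.1 kcal/mol on the way from the gas phase into the SMD (solvation model based on density) continuum model of acetonitrile, at B3LYP-D3(BJ)/def2-SVP, in electronic energy. With the other model, the barrier, counted from the separated molecules, rises by 2.9 kcal/mol on the way from the gas phase into a conductor-like polarizable continuum model of acetonitrile, at B3LYP-D3(BJ)/def2-SVP, in electronic energy.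

Where does the step lead? The path ends with a reaction energy that comes to -46.6 kcal/mol between the minima at the two ends of the path, in electronic energy at ωB97M-V/def2-TZVP//B3LYP-D3(BJ)/def2-SVP in the gas phase. The geometry's own level has a reaction energy that comes to -42.7 kcal/mol between the minima at the two ends of the path, in electronic energy at B3LYP-D3(BJ)/def2-SVP in the gas phase. The molecules themselves show a reaction energy that comes to -53.2 kcal/mol between the separate, relaxed molecules of the two sides, in electronic energy at ωB97M-V/def2-TZVP//B3LYP-D3(BJ)/def2-SVP in the gas phase. The blind forecast of -45.0 kcal/mol for the reaction energy in electronic energy between the separate, relaxed molecules of the two sides at ωB97M-V/def2-TZVP//B3LYP-D3(BJ)/def2-SVP in the gas phase lies 8.2 kcal/mol over the calculated value.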